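`O=C(N[C@@H]1[C@H]([C@H](CO)[N:2](Cc2ccccc2)C1)O)C.C(=C)[CH2:4][Br:8]`

We have two bonds to put on the board, N2-C4 and C4-Br8, and the reaction as drawn carries both labels: `O=C(N[C@@H]1[C@H]([C@H](CO)[N:2](Cc2ccccc2)C1)O)C.C(=C)[CH2:4][Br:8]>>C=C[CH2:4][N@+:2]1(Cc2ccccc2)C[C@H](NC(C)=O)[C@@H](O)[C@@H]1CO.[Br-:8]`. In the product N2-C4 is the new bond and C4-Br8 is lost, with Br8 as the bromide anion. The substrate holds a five-membered ring. Its ring nitrogen N2 has three carbon neighbours in the substrate, two in the ring and one in the benzyl group, and four in the product, where it carries a positive formal charge. C4 is the methylene carbon of the allyl bromide. What happens here is a displacement of halide from an alkyl halide by a tertiary amine.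

Now we ask what the barrier of this step is. How high does the saddle point stand? In which kind of energy do we quote it, and from what do we count? To fix our terms, energies are gas-phase electronic energy, measured from the separate molecules, if nothing else is said. The energies and structures were obtained with OrbMol v2, a neural network potential.

The saddle point carries an 18.9 kcal/mol barrier, in electronic energy, above the separated molecules. Our next kind of energy is free energy. The treatment of low modes after Grimme places each vibration's entropy between that of a harmonic oscillator and that of a free rotor, and the softer the vibration, the closer to the rotor, while zero-point energy and enthalpy stay harmonic. On the scale of free energy (298 K and 1 atm, low modes after Grimme), the barrier from the separate molecules stands 15.3 kcal/mol higher than in electronic energy. On our board the same saddle point then carries a 34.2 kcal/mol barrier, in free energy, above the isolated molecules. A single starting conformer stands behind the barrier.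

Then the zero. For two partners we have a choice: they can stand apart, or they can sit together as one unit on the reactant side. What does the second choice give? The calculation puts there a 28.9 kcal/mol barrier, in electronic energy, above the complex of both partners. The electronic barrier is 10.0 kcal/mol higher from the complex of both partners than from the separated molecules. The last figure on our board is a 30.5 kcal/mol barrier, in free energy, above the complex of both partners. The potential was built to copy ωB97M-V/def2-TZVPD.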